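`FC(F)(F)c1cccc([N:4]=[N+:3]=[N-:2])c1.C[C:6]#[C:8]Br`

Two new bonds have to be made on this board: N4-C8 and N2-C6. Nothing has to be broken outright, as we draw it. The atoms of N3-N2 and of C8-C6 stay joined, and each pair ends up as neighbours in the new ring. Let us write the whole step down: `FC(F)(F)c1cccc([N:4]=[N+:3]=[N-:2])c1.C[C:6]#[C:8]Br>>C[c:6]1[n:2][n:3][n:4](-c2cccc(C(F)(F)F)c2)[c:8]1Br`. As drawn, from left to right, this step is a 1,3-dipolar cycloaddition of an azide to an alkyne.

On the left we have a chain of three nitrogens, N4, N3 and N2, with N4 carrying an aryl ring that bears a trifluoromethyl group. Beside it we have a triple bond between C6 and C8, with a methyl group on C6 and a bromine on C8. The product is a five-membered ring of two carbons and three nitrogens. The aryl ring stays on N4, the methyl group on C6 and the bromine on C8.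

We take the saddle point and the minima on both sides as optimised at B3LYP-D3(BJ)/def2-SVP, and every other level here is a single point on those geometries. How high is the barrier on these structures? And what happens to that number when we hold the structures still and change only the level? For our bookkeeping, barriers are counted from the separated molecules; unless something else is named they are given in electronic energy, in the gas phase, at B3LYP-D3(BJ)/def2-SVP.

Let us begin with the shifts, and with a new functional on the same basis set. In electronic energy in the gas phase, the change from B3LYP-D3(BJ)/def2-SVP to PBE0-D3(BJ)/def2-SVP//B3LYP-D3(BJ)/def2-SVP moves the barrier, counted from the separated molecules, by 0.6 kcal/mol, which counts as about the same. Now we try a third functional, still on that basis set. In electronic energy in the gas phase, the change from B3LYP-D3(BJ)/def2-SVP to ωB97X-D/def2-SVP//B3LYP-D3(BJ)/def2-SVP raises the barrier, counted from the separated molecules, by 5.1 kcal/mol. The remaining level keeps the functional we have just used and takes a different basis set. In electronic energy in the gas phase, the change from B3LYP-D3(BJ)/def2-SVP to ωB97X-D/def2-TZVP//B3LYP-D3(BJ)/def2-SVP raises the barrier, counted from the separated molecules, by 8.5 kcal/mol.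

Now we write the barriers themselves on the board, in the same order of levels. Keeping the structures of the saddle point and of the minima on both sides as B3LYP-D3(BJ)/def2-SVP gave them, the barrier in electronic energy above the separated molecules in the gas phase is 15.3 kcal/mol at B3LYP-D3(BJ)/def2-SVP, 16.0 kcal/mol at PBE0-D3(BJ)/def2-SVP, 20.4 kcal/mol at ωB97X-D/def2-SVP and 23.8 kcal/mol at ωB97X-D/def2-TZVP.

What about the far end of the step, the finished ring against the two starting molecules? For that comparison our calculation has a -70.6 kcal/mol reaction energy in electronic energy between the separate, relaxed molecules of the two sides at B3LYP-D3(BJ)/def2-SVP in the gas phase. In the same order of levels, the next entry is a -78.7 kcal/mol reaction energy in electronic energy between the separate, relaxed molecules of the two sides at PBE0-D3(BJ)/def2-SVP//B3LYP-D3(BJ)/def2-SVP in the gas phase. Under it we write a -76.3 kcal/mol reaction energy in electronic energy between the separate, relaxed molecules of the two sides at ωB97X-D/def2-SVP//B3LYP-D3(BJ)/def2-SVP in the gas phase. The board closes with a -69.6 kcal/mol reaction energy in electronic energy between the separate, relaxed molecules of the two sides at ωB97X-D/def2-TZVP//B3LYP-D3(BJ)/def2-SVP in the gas phase.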